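`c1ccc([C@@H:3]([CH3:8])[O:9][CH:5]=[O:6])nc1>>c1ccc([CH:3]=[CH2:8])nc1.[O:9]=[CH:5][OH:6]`

`Fc1ccccc1[C@@H:3]([CH3:8])[O:9][CH:5]=[O:6]>>Fc1ccccc1[CH:3]=[CH2:8].[O:9]=[CH:5][OH:6]`

Each of the two reactions drawn here, read from left to right, is an ester pyrolysis (syn elimination of an acid from a carboxylic or carbonic ester).

The single change between the two structures is the aryl group on C3. The 2-pyridyl member carries a pyridine ring there, joined through the ring carbon next to the ring nitrogen; the 2-fluorophenyl member carries a benzene ring with a fluorine atom on the ring carbon next to the point of attachment. Each reactant is a formate ester of a secondary alcohol. C3 bears the aryl group, a methyl group with carbon C8, one hydrogen and the ester oxygen O9; O9 is joined to the formyl carbon C5, which holds the carbonyl oxygen O6. In both members H8 passes from C8 to O6: H8-O6 forms and H8-C8 breaks. C3-O9 also breaks. C8-C3 rises to a double bond, O9-C5 rises to a double bond, and C5-O6 drops to a single bond. At the transition state, H8, C8, C3, O9, C5 and O6 form a ring of six atoms. The changed group is bonded directly to C3, an atom that loses its bond to O9. The products are formic acid in both members and an alkene, with a vinyl group on the pyridine ring in one and on the fluorinated benzene ring in the other.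

Gaps of 1.0 kcal/mol or less are left uncalled; either member's barrier starts from the reactant at its lowest located minimum; each structure is optimised at B3LYP-D3(BJ)/def2-SVP, and the harmonic frequencies are computed on it at the same level; the level and the medium stay the same throughout: B3LYP-D3(BJ)/def2-SVP, in the gas phase; for the free energies every molecule counts as an ideal gas at 1 atm and 298.15 K.

In electronic energy one finds a barrier of 44.2 kcal/mol for the 2-pyridyl member and of 43.5 kcal/mol for the 2-fluorophenyl member; the gap, 0.7 kcal/mol, is too close to call.

In free energy the calculation gives 39.8 kcal/mol for the 2-pyridyl member and 38.5 kcal/mol for the 2-fluorophenyl member: the 2-fluorophenyl member has the lower barrier, by 1.3 kcal/mol.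

The barriers move by -4.4 kcal/mol for the 2-pyridyl member and by -5.0 kcal/mol for the 2-fluorophenyl member between electronic energy and free energy: the gap (the 2-fluorophenyl member's barrier less the 2-pyridyl member's) goes from -0.7 kcal/mol to -1.3 kcal/mol and so moves by 0.6 kcal/mol.

Across 195 counted pairs of 216 reactions in this class, a single barrier moves by a median of 4.7 kcal/mol, the gap of a pair by a median of 0.5 kcal/mol, signs left aside; eight of ten gaps stay within 1.1 kcal/mol; the order that is called in electronic energy, in 136 pairs, stands in free energy in 125, is turned round in none and is too close to call in 11; this pair is one of those counted.

Turning to a further pair of the class, the estimate of the gap in free energy is the gap in electronic energy, to within 1.1 kcal/mol in eight cases of ten; a single barrier is another matter: its median move, 4.7 kcal/mol, is at least twice the gap's, 0.5 kcal/mol; what is counted is what the change of the kind of energy does to a pair's gap, not the error of the harmonic treatment.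

This pair's own move of the gap, 0.6 kcal/mol, lies within the 1.1 kcal/mol that covers eight cases of ten; the order of the two is too close to call in electronic energy and called in free energy, with the 2-fluorophenyl member the lower.

How often such an estimate holds was counted on some computed cases of the class; for further cases it may hold less often.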